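`[N-:6]=[N+:7]=[O:9].C1CC1[CH:1]=[CH2:3]>>C1CC1[C@@H:1]1[N:6]=[N:7][O:9][CH2:3]1`

`[N-:6]=[N+:7]=[O:9].C1CC([CH:1]=[CH2:3])C1>>C1CC([C@@H:1]2[N:6]=[N:7][O:9][CH2:3]2)C1`

The two reactions drawn here belong to one class: read from left to right, each is a 1,3-dipolar cycloaddition of nitrous oxide to an alkene.

The one change between the two drawings is the ring on C1: a cyclopropyl group in the cyclopropyl member, a cyclobutyl group in the cyclobutyl member. C1 is a reacting atom and gains a bond, so the changed group sits directly on a reacting atom. Everything else is shared. Nitrous oxide is the chain N6, N7, O9, with a formal plus on N7 and a formal minus on N6. The other partner is the alkene: C1 carries the ring and one hydrogen, and C3 is the terminal methylene carbon of the double bond. In both reactions two bonds form, O9-C3 and N6-C1. C3-C1 drops to a single bond, and so does O9-N7. Each product is a five-membered ring of C1, N6, N7, O9 and C3, with N6 and N7 doubly bonded and the cycloalkyl group still on C1.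

A barrier means, for both members, the height above the separated molecules; every barrier below is an electronic energy in the gas phase; at 1.0 kcal/mol or less a gap counts as too close to call; both levels are asked on one set of geometries, optimised at B3LYP-D3(BJ)/def2-SVP.

At M06-2X/def2-TZVP, the cyclopropyl member has a barrier of 32.4 kcal/mol and the cyclobutyl member one of 31.0 kcal/mol: the two lie 1.4 kcal/mol apart, and the cyclobutyl member has the lower barrier.

At ωB97M-V/def2-TZVP the barrier is 29.7 kcal/mol for the cyclopropyl member and 28.4 kcal/mol for the cyclobutyl member: the two lie 1.3 kcal/mol apart, and the cyclobutyl member has the lower barrier.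

With the change of level the cyclopropyl member's barrier moves by -2.7 kcal/mol and the cyclobutyl member's by -2.6 kcal/mol; the cyclobutyl member's barrier less the cyclopropyl member's makes a gap of -1.4 kcal/mol before the change and of -1.3 kcal/mol after, a move of 0.1 kcal/mol.

With 107 pairs of 124 reactions of this class counted, the sizes of the moves have these medians: 3.0 kcal/mol for a barrier, 0.2 kcal/mol for a gap; for eight of ten gaps the move is 0.3 kcal/mol or less; where the gap is called at M06-2X/def2-TZVP, in 56 pairs, the order holds at ωB97M-V/def2-TZVP in 52, turns in none and is too close to call in 4; this pair is among those counted.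

As for a further pair of this class, the gap at ωB97M-V/def2-TZVP is estimated as the gap at M06-2X/def2-TZVP, plus or minus 0.3 kcal/mol in eight cases of ten; against a gap's 0.2 kcal/mol, a barrier's own median move is 3.0 kcal/mol: twice as much or more; how true either level is lies outside these numbers.

With 0.1 kcal/mol, the move of this pair's gap lies within the 0.3 kcal/mol that eight of ten keep; the cyclobutyl member has the lower barrier at M06-2X/def2-TZVP and at ωB97M-V/def2-TZVP alike: the order holds.

How often such an estimate holds was counted on some computed cases of the class; for further cases it may hold less often.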